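`C[C:4](=[O:2])[N:3](c1cccc(F)c1)[SiH3:5]`

Same in both reactions: a methyl group on C4, C4 double-bonded to O2 and single-bonded to N3, and a silyl group, Si5 with its three hydrogens, sitting on N3. In each reaction that silyl group moves from N3 to O2.

Drawn for the 3-fluorophenyl member: `C[C:4](=[O:2])[N:3](c1cccc(F)c1)[SiH3:5]>>C/[C:4]([O:2][SiH3:5])=[N:3]\c1cccc(F)c1`. Drawn for the 1,3-dioxolan-2-yl member: `C[C:4](=[O:2])[N:3](C1OCCO1)[SiH3:5]>>C/[C:4]([O:2][SiH3:5])=[N:3]\C1OCCO1`. In both, Si5-O2 forms and Si5-N3 breaks, while N3-C4 rises to a double bond and C4-O2 drops to a single bond.

The one thing that changes is the other group on N3. In one reaction N3 carries the 3-fluorophenyl group, bonded through a ring carbon, with the fluorine meta to N3. In the other it carries the 1,3-dioxolan-2-yl group, bonded through the ring carbon that stands between the two ring oxygens. Either way, the change sits directly on N3, an atom that loses its bond to Si5.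

Open questions for myself. How high is the barrier in each member? Does Si5-N3 differ between the two at the transition state, in length or in how far it has changed? What about Si5-O2, the new bond at the other end of the silyl group? And where does each step end?

Barriers come first. Barriers are counted from the reactant at its lowest located minimum; unless something else is named they are given in electronic energy, in the gas phase, at ωB97M-V/def2-TZVP//B3LYP-D3(BJ)/def2-SVP. For this pair, going from the 3-fluorophenyl member to the 1,3-dioxolan-2-yl member raises the barrier in electronic energy above the reactant at its lowest located minimum at ωB97M-V/def2-TZVP//B3LYP-D3(BJ)/def2-SVP in the gas phase by 1.5 kcal/mol, from 10.6 kcal/mol to 12.1 kcal/mol.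

Now the two saddle points. By bond order is meant the Wiberg bond order in the IAO basis, at B3LYP-D3(BJ)/def2-SVP. Bond by bond, starting at N3 and going on to O2, the two members are about the same in the Si5-O2 distance, the Si5-N3 distance, the share of its change in bond order that Si5-O2 has made and the share of its change in bond order that Si5-N3 has made, all at the transition state. On the place of the saddle point along the path, the transition state is central in both members.

Next, the end of the step: the products `C/[C:4](=[N:3]\c1cccc(F)c1)[O:2][SiH3:5]` and `C/[C:4](=[N:3]\C1OCCO1)[O:2][SiH3:5]`, with the silyl group now on O2. For these two, the reaction energy in electronic energy between the separate, relaxed molecules of the two sides at ωB97M-V/def2-TZVP//B3LYP-D3(BJ)/def2-SVP in the gas phase for the 1,3-dioxolan-2-yl member, 3.0 kcal/mol, is higher than that for the 3-fluorophenyl member, 0.8 kcal/mol.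

Last line for myself, the barriers from the method that made the geometries: the barrier in electronic energy above the reactant at its lowest located minimum at B3LYP-D3(BJ)/def2-SVP in the gas phase for the 3-fluorophenyl member, 12.2 kcal/mol, is lower than that for the 1,3-dioxolan-2-yl member, 14.8 kcal/mol.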